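The groups at the reacting atoms can be read off the reaction as drawn, `COc1ccc([C:7]2=[CH:9][C@H:3](C)[N:4]=[N:2][CH2:5]2)cc1>>COc1ccc([C:7](/[CH:9]=[CH:3]\C)=[CH2:5])cc1.[N:4]#[N:2]`. As drawn, from left to right, this step is a retro-Diels-Alder loss of dinitrogen from a 3,6-dihydropyridazine to a diene.

C3 carries a methyl group and one hydrogen, is a stereocentre of the drawn reactant, and is bonded to N4 and C9. C5 is a methylene group bonded to N2 and C7. C7 bears the para-methoxyphenyl group, and C9, which stands between C7 and C3, carries one hydrogen. The reactant has a six-membered ring of four carbons and two nitrogens, with C7-C9 as its carbon-carbon double bond and N2-N4 as its nitrogen-nitrogen double bond. Two bonds break in the step: C3-N4 and C5-N2. N2 and N4 leave as dinitrogen, in which N2-N4 is a triple bond. In the open carbon chain of the product, C7-C5 rises to a double bond, C3-C9 rises to a double bond, and C9-C7 drops to a single bond. The diene has the para-methoxyphenyl group on the inner carbon C7, a methylene end at C5, and the methyl group on the opposite end at C3. The stereocentre at C3 is gone in the diene, and C3-C9 is drawn cis, with the methyl group and C7 on the same side.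

The level is B3LYP-D3(BJ)/def2-SVP throughout, and the kind of energy is electronic; every barrier is taken from the reactant at its lowest located minimum; no structure was relaxed in a solvent model: each such model acts on the gas-phase geometries as they are. The barrier of this step is 14.6 kcal/mol in the gas phase, 15.8 kcal/mol in a conductor-like polarizable continuum model of toluene, a shift of +1.2 kcal/mol with the change of medium. Taking the 345 counted steps of the class together, the median shift of the barrier is +1.0 kcal/mol; eight of ten lie between +0.5 kcal/mol and +1.2 kcal/mol; this step belongs to those counted and lies at the upper edge of that span. Where a further step of this class comes in, to get the barrier in the conductor-like model of toluene, add 1.0 kcal/mol to the one in the gas phase; the margin on that is 0.5 kcal/mol, the farthest that the span runs from its median; what the margin covers is the shift's spread among the counted steps, not a model's error. Taking this step as the case, 14.6 kcal/mol plus 1.0 kcal/mol is 15.6 kcal/mol, while the conductor-like model of toluene gives 15.8 kcal/mol, a distance of 0.2 kcal/mol, inside the margin; the barrier in the gas phase, left as it is, lies 1.2 kcal/mol from the value computed in the conductor-like model of toluene.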